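`N=[C:5]=[C:6](N)[CH:1](O)[CH:2]=O`

Four atoms, C1, C2, C5 and C6, make up the ring in which the bonds change at the saddle point of this step, `N=[C:5]=[C:6](N)[CH:1](O)[CH:2]=O>>[H]/N=[C:5]([CH:2]=O)\[C:6](N)=[CH:1]/O`. This step is classed by the bonds that change in it: a carbon-carbon bond forms, a carbon-carbon bond breaks, a carbon-carbon single bond becomes a double bond and a carbon-carbon double bond becomes a single bond; the other members are steps that start from one molecule, taken from two public data sets and computed anew, that share this pattern. For the class it counts which bonds change and which of them share an atom, nothing else in the molecule; no member has more than 10 non-hydrogen atoms.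

The reactant, `N=[C:5]=[C:6](N)[CH:1](O)[CH:2]=O`, is a ketenimine on a chain of four carbons. C5 carries two double bonds, one to the imine nitrogen, which bears one hydrogen, and one to C6. C6 bears an amino group and is joined by a single bond to C1. C1 is a saturated carbon with one hydrogen and a hydroxyl group, and its fourth bond goes to C2. C2 is an aldehyde carbon, with one hydrogen and a double bond to oxygen. C1 and C5 are both neighbours of C6, and the aldehyde group changes its neighbour between them: the C1-C2 bond breaks and the C5-C2 bond forms. In the same step C6-C1 rises to a double bond and C6-C5 drops to a single bond. New in the product, `[H]/N=[C:5]([CH:2]=O)\[C:6](N)=[CH:1]/O`, are an enol at C1, which carries its hydroxyl group and hydrogen on the C6-C1 double bond, and an imine carbon at C5, which carries the aldehyde group through the C5-C2 bond; C6 joins these two carbons and bears the amino group.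

The two barriers told here count from the minimum at the reactant end of the path; in this class one molecule passes through the saddle point; all at B3LYP-D3(BJ)/def2-SVP, geometries and harmonic frequencies too, as an ideal gas at 298.15 K and 1 atm. Three terms lead from the electronic barrier to the free energy of activation: zero-point energy, thermal enthalpy, and minus the temperature times the entropy, each as a change. A correction of -0.6 kcal/mol leads from this step's barrier of 48.1 kcal/mol in electronic energy to 47.5 kcal/mol in free energy. 812 of this class's steps give a median correction of -2.1 kcal/mol; their middle four fifths span -3.8 kcal/mol to -0.1 kcal/mol; the step told here lies inside that range. For a further step of the class: its electronic barrier less 2.1 kcal/mol, margin 2.0 kcal/mol: enough in at least four of five counted steps. Here: 48.1 kcal/mol less 2.1 kcal/mol leaves 46.0 kcal/mol, against 47.5 kcal/mol computed: 1.5 kcal/mol apart, inside the margin.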